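Student: How much does the barrier of this step depend on the level of theory?

Tutor: Let us begin with the drawing, `C[C:9]1=[CH:4]C[CH:6]=[CH:5]1.FC(F)[CH:2]=[O:1]>>C[C:9]1=[CH:5][C@@H:6]2C[C@H:4]1[C@H:2](C(F)F)[O:1]2`. The left ring has five members, and its methyl group sits on C9, right next to C4. C4 and C6 are the two ring carbons that flank the ring methylene. The partner is an aldehyde: C2 carries the difluoromethyl group and is double-bonded to O1.

Two bonds form, C4-C2 and C6-O1. C2-O1 drops to a single bond, C4-C9 drops to a single bond, C5-C6 drops to a single bond, and C9-C5 rises to a double bond. As drawn, from left to right, this step is a hetero-Diels-Alder reaction of a diene with a heterodienophile.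

The geometry was found at B3LYP-D3(BJ)/def2-SVP: the saddle point and the minima on both sides were optimised there, and each other level is a single point on those geometries. At the saddle point the reacting atoms form a ring of six atoms, and the shape is endo, with the difluoromethyl group as the reference.

Your question comes in parts. What does each other level do to the barrier? How high is the barrier at each level? And what becomes of the reaction energy?

Unless something else is named, barriers are counted from the separated molecules and given in electronic energy, in the gas phase, at B3LYP-D3(BJ)/def2-SVP. Start with the dispersion term. At B3LYP-D3(BJ)/def2-SVP, in electronic energy, the D3(BJ) dispersion term lowers the barrier, counted from the separated molecules, by 7.6 kcal/mol.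

Next, keep the basis set and take the second functional. Set against B3LYP-D3(BJ)/def2-SVP, ωB97X-D/def2-SVP//B3LYP-D3(BJ)/def2-SVP raises the barrier, counted from the separated molecules, by 2.7 kcal/mol; both barriers are in electronic energy in the gas phase.

Then stay with that second functional and take the other basis set. Set against B3LYP-D3(BJ)/def2-SVP, ωB97X-D/def2-TZVP//B3LYP-D3(BJ)/def2-SVP raises the barrier, counted from the separated molecules, by 6.9 kcal/mol; both barriers are in electronic energy in the gas phase.

With the shifts in hand, the barriers themselves come in the same order of levels. Level after level on the same structures (the saddle point and the minima on both sides, from B3LYP-D3(BJ)/def2-SVP), the barrier in electronic energy above the separated molecules in the gas phase reads 6.5 kcal/mol at B3LYP-D3(BJ)/def2-SVP, 14.1 kcal/mol at B3LYP/def2-SVP, 9.2 kcal/mol at ωB97X-D/def2-SVP and 13.4 kcal/mol at ωB97X-D/def2-TZVP.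

Now look at the product side, `CC1=C[C@@H]2C[C@H]1[C@H](C(F)F)O2`, and take the same four levels once more. The calculation arrives at a reaction energy that comes to -19.2 kcal/mol between the separate, relaxed molecules of the two sides, in electronic energy at B3LYP-D3(BJ)/def2-SVP in the gas phase. Next comes a reaction energy that comes to -12.0 kcal/mol between the separate, relaxed molecules of the two sides, in electronic energy at B3LYP/def2-SVP//B3LYP-D3(BJ)/def2-SVP in the gas phase. The third level brings a reaction energy that comes to -23.9 kcal/mol between the separate, relaxed molecules of the two sides, in electronic energy at ωB97X-D/def2-SVP//B3LYP-D3(BJ)/def2-SVP in the gas phase. The fourth level brings a reaction energy that comes to -17.4 kcal/mol between the separate, relaxed molecules of the two sides, in electronic energy at ωB97X-D/def2-TZVP//B3LYP-D3(BJ)/def2-SVP in the gas phase.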